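Start with what you can read off the drawing, the groups on and next to the reacting atoms: `NC[C:1](O[CH2:6][CH2:8][OH:9])=[O:4]>>NC[C:1]1([OH:4])O[CH2:6]1.[O:9]=[CH2:8]`. The class of this step gathers steps that start from one molecule, drawn from two public data sets and recomputed alike, in each of which, as here, a carbon-carbon bond forms, a hydrogen-oxygen bond forms, a carbon-carbon bond breaks, a hydrogen-oxygen bond breaks, a carbon-oxygen single bond becomes a double bond and a carbon-oxygen double bond becomes a single bond. The sorting looks at the changing bonds and at which of them share an atom, at nothing beyond in the molecule; the members hold up to 10 non-hydrogen atoms.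

What is the reactant, `NC[C:1](=[O:4])O[CH2:6][CH2:8][OH:9]`? You are looking at an ester. Its carbonyl carbon C1 carries the double-bonded oxygen O4, an aminomethyl group and the ester oxygen. That ester oxygen is bonded to the methylene carbon C6, C6 is joined to a further methylene carbon, C8, and C8 bears the hydroxyl group, O9 with its hydrogen H9. You will find no formal charge drawn on any atom.

Where does H9 go? It passes from O9 to O4: the O9-H9 bond breaks and the O4-H9 bond forms. The chain is cut between the two methylene carbons, where C6-C8 breaks, and C6-C1 forms as a new bond. C1-O4 drops to a single bond, and C8-O9 rises to a double bond. At the saddle point the reacting atoms form a ring of six atoms: C1, O4, H9, O9, C8 and C6.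

What do you get? Two molecules. One is `NC[C:1]1([OH:4])[CH2:6]O1`, with a new ring of three atoms, C1, C6 and the ester oxygen, and a hydroxyl group now on C1. The other is formaldehyde, `C=O`.

Counted from the minimum at the reactant end of the path: electronic energies, gas phase, geometries from B3LYP-D3(BJ)/def2-SVP throughout. +2.6 kcal/mol: by so much this step's barrier moves from M06-2X/def2-TZVP, 73.9 kcal/mol, to ωB97M-V/def2-TZVP, 76.5 kcal/mol. For that change the class's median is +0.4 kcal/mol over 178 steps computed alike; eight of ten lie between -0.5 kcal/mol and +2.2 kcal/mol; this step lies over the upper end of that span. A small median move, +0.4 kcal/mol: the allowance is what to mind; for a next step of this class computed alike, add the class's median to its barrier at M06-2X/def2-TZVP and allow 1.8 kcal/mol either way for the barrier at ωB97M-V/def2-TZVP: in the class itself that held for eight of ten or more of the steps. With nothing added this step's barriers at M06-2X/def2-TZVP and at ωB97M-V/def2-TZVP lie 2.6 kcal/mol apart; the sum with the median, 74.3 kcal/mol, is 2.2 kcal/mol off, outside the allowance. This step belongs to the 178 steps counted.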